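In `N#CC[C:2]1=[CH:6][CH2:5][C:7]1=O>>N#CC[C:2]([CH:6]=[CH2:5])=[C:7]=O`, a cyanomethyl group sits on C2, a carbonyl oxygen on C7, one hydrogen on C6 and two hydrogens on C5. The step drawn here, read from left to right, is an electrocyclic ring opening of a cyclobutenone to a vinylketene. The reactant `N#CC[C:2]1=[CH:6][CH2:5][C:7]1=O` is a four-membered ring in which C2 is double-bonded to C6 and single-bonded to C7, while C5 links C6 to the carbonyl carbon C7. The C7-C5 bond breaks, which opens the ring. C2-C6 drops to a single bond, C6-C5 rises to a double bond, and C7-C2 rises to a double bond. In the product `[CH2:5]=[CH:6][C:2](=[C:7]=O)CC#N`, an open chain, C7 is double-bonded to both C2 and its oxygen, forming the ketene unit, and C6 and C5 form a vinyl group on C2, with C5 as its methylene end. All barriers rest on electronic energies from B3LYP-D3(BJ)/def2-SVP; the zero of every barrier is the reactant at its lowest located minimum; no structure was relaxed in a solvent model: each such model acts on the gas-phase geometries as they are. The barrier of this step is 27.7 kcal/mol in the gas phase, 28.4 kcal/mol in a conductor-like polarizable continuum model of toluene: a change of +0.7 kcal/mol. Across the 919 steps counted in this class, the shift of the barrier has +0.8 kcal/mol as its median and +0.3 kcal/mol to +1.1 kcal/mol as the span of eight in ten; this step is one of the counted; it lies within that span. If a further step of this class is in question, the barrier in the gas phase plus 0.8 kcal/mol serves as the estimate of the one in the conductor-like model of toluene, in most cases within 0.5 kcal/mol, the span's greatest distance from the median; no error of a continuum model is in that margin, only the spread of the shift; at 0.5 kcal/mol the margin is over half of the median's 0.8 kcal/mol: the rule says which way the barrier shifts rather than how far. With this step's own numbers the rule reads 27.7 kcal/mol plus 0.8 kcal/mol, or 28.5 kcal/mol, beside 28.4 kcal/mol computed in the conductor-like model of toluene; the two lie 0.1 kcal/mol apart, inside the margin; had nothing been added, 0.7 kcal/mol would lie between the two.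

How often such an estimate holds was counted on some computed cases of the class; for further cases it may hold less often.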